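Look at the two molecules as drawn, `Cl[c:6]1o[cH:1][cH:8][cH:5]1` and `COC(=O)[C:7](F)=[CH2:4]`. What sits on the reacting atoms? C6 of the five-membered ring carries a chlorine and is bonded to the ring oxygen. C1, on the other side of that oxygen, carries only a hydrogen. In the alkene, C7 carries a fluorine and the methyl ester group, and C4 is a plain methylene end. Two bonds form: C6-C7 closes, and C1-C4 closes. C5-C8 rises to a double bond, while C6-C5, C8-C1 and C7-C4 each drop to a single bond. The product is `COC(=O)[C@]1(F)C[C@@H]2C=C[C@@]1(Cl)O2`, and the reacting atoms form a ring of six at an endo transition state, with the ester carbonyl group s-cis to the C7-C4 double bond.

What would you expect without a computer? The forecaster reasoned that the ester group and the fluorine should help the alkene react, and that the chlorine should hold the ring back a little. It reasoned that the ring gives up the stabilisation of its cyclic pi system, and that the heavy substitution at C6 and C7 should add to the climb. The forecaster thought the same loss should cancel part of the gain from turning two pi bonds into two sigma bonds, so it expected only a moderate release of energy.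

Now you need a convention: unless something else is named, an energy here is an electronic energy at ωB97M-V/def2-TZVP on geometries from B3LYP-D3(BJ)/def2-SVP in the gas phase, and a barrier is counted from the separated molecules. For this saddle point the calculation finds a barrier in electronic energy above the separated molecules at ωB97M-V/def2-TZVP//B3LYP-D3(BJ)/def2-SVP in the gas phase that comes to 19.6 kcal/mol. On the height of the climb: the blind forecast of 21.0 kcal/mol for the barrier in electronic energy above the separated molecules at ωB97M-V/def2-TZVP//B3LYP-D3(BJ)/def2-SVP in the gas phase lies 1.4 kcal/mol over the calculated value and counts as a hit. The blind forecast of -14.0 kcal/mol for the reaction energy in electronic energy between the separate, relaxed molecules of the two sides at ωB97M-V/def2-TZVP//B3LYP-D3(BJ)/def2-SVP in the gas phase lies 1.5 kcal/mol over the calculated value and counts as a hit.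

Is that the only barrier you can quote? Change the kind of energy, one at a time. With zero-point energy, going from electronic energy to electronic energy with zero-point energy at B3LYP-D3(BJ)/def2-SVP in the gas phase moves the barrier, counted from the separated molecules, by 0.9 kcal/mol, which counts as about the same. For the enthalpy, going from electronic energy to enthalpy at B3LYP-D3(BJ)/def2-SVP in the gas phase moves the barrier, counted from the separated molecules, by 0.5 kcal/mol, which counts as about the same. The next kind is the free energy, where going from electronic energy to free energy (harmonic, 1 atm) at B3LYP-D3(BJ)/def2-SVP in the gas phase raises the barrier, counted from the separated molecules, by 14.4 kcal/mol. In the treatment of low modes after Grimme, each vibration's entropy lies between that of a harmonic oscillator and that of a free rotor, closer to the rotor the softer the vibration, while zero-point energy and enthalpy stay harmonic. With that treatment you get a barrier in free energy (low modes after Grimme, 1 atm) above the separated molecules at ωB97M-V/def2-TZVP//B3LYP-D3(BJ)/def2-SVP in the gas phase that comes to 34.5 kcal/mol. With the other standard state and harmonic modes you quote a barrier in free energy (harmonic, 1 M) above the separated molecules at ωB97M-V/def2-TZVP//B3LYP-D3(BJ)/def2-SVP in the gas phase that comes to 32.1 kcal/mol.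

What do other levels say on the same geometries? Side by side, the barrier in electronic energy above the separated molecules in the gas phase, always with the saddle point and the minima on both sides as optimised at B3LYP-D3(BJ)/def2-SVP, comes to 15.4 kcal/mol at B3LYP-D3(BJ)/def2-SVP, 19.2 kcal/mol at B3LYP-D3(BJ)/def2-TZVP, 19.9 kcal/mol at M06-2X/def2-TZVP, 12.4 kcal/mol at PBE0-D3(BJ)/def2-SVP and 19.6 kcal/mol at ωB97M-V/def2-TZVP. And in a continuum solvent, going from the gas phase to the SMD (solvation model based on density) continuum model of acetonitrile at B3LYP-D3(BJ)/def2-SVP, in electronic energy, lowers the barrier, counted from the separated molecules, by 1.8 kcal/mol, whereas going from the gas phase to the SMD (solvation model based on density) continuum model of toluene at B3LYP-D3(BJ)/def2-SVP, in electronic energy, moves the barrier, counted from the separated molecules, by 0.8 kcal/mol, which counts as about the same.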